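`CC(=O)[N-:9]/[N+:6](C)=[N:5]/C.CO[C:2]#[CH:1]`

The ring of five atoms in which the bonds change at the saddle point is made up of N5, N6 and N9 of one molecule and C1 and C2 of the other, in the reaction `CC(=O)[N-:9]/[N+:6](C)=[N:5]/C.CO[C:2]#[CH:1]>>CO[C:2]1=[CH:1][N:5](C)[N:6](C)[N:9]1C(C)=O`. The step drawn here, read from left to right, is a 1,3-dipolar cycloaddition of an azimine to an alkyne. The azimine is `C/[N:5]=[N+:6](\C)[N-:9]C(C)=O`, built on a chain of three nitrogen atoms, N5, N6 and N9. N5 carries a methyl group and is drawn with a double bond to N6. N6, the middle atom of the chain, carries a second methyl group and the formal positive charge. N9 carries the formal negative charge and an acetyl group, attached through its carbonyl carbon, and is drawn with a single bond to N6. The alkyne is `[CH:1]#[C:2]OC`, with a triple bond between C1 and C2. C1 is the terminal carbon and carries one hydrogen; C2 carries a methoxy group, attached through its oxygen. The two ends of the nitrogen chain are joined to the two ends of the triple bond, N5 to C1 and N9 to C2. Two bonds form, N5-C1 and N9-C2. N5-N6 drops to a single bond, and C1-C2 drops to a double bond. N6-N9 is drawn as a single bond on both sides of the arrow. The carbonyl oxygen of the acetyl group and the oxygen of the methoxy group take part in none of these bond changes. The product `COC1=CN(C)N(C)N1C(C)=O` is a neutral ring of three adjacent nitrogens and two carbons, with the formal charges gone and a carbon-carbon double bond between the hydrogen-bearing carbon and the methoxy-bearing carbon. In this class two molecules meet at the saddle point; level, geometries and harmonic frequencies: B3LYP-D3(BJ)/def2-SVP; ideal gases, 298.15 K, 1 atm each; barriers count from the separated molecules. From electronic to Gibbs free energy a barrier adds three changes: zero-point energy, thermal enthalpy, and entropy times minus the temperature. This reaction's barrier: 6.5 kcal/mol in electronic energy, 21.0 kcal/mol in free energy; the correction is +14.5 kcal/mol. The entropy term alone comes to +14.0 kcal/mol: at the saddle point two molecules move as one unit, and free motion has turned into vibration. Over 338 counted reactions of the class: a median of +13.7 kcal/mol, +12.1 kcal/mol to +14.7 kcal/mol for four in five; here it lies inside that range. Adding 13.7 kcal/mol to the electronic barrier of each of these reactions gave the one in free energy to within 1.6 kcal/mol in at least four cases in five: the margin to keep. Here: 6.5 kcal/mol plus 13.7 kcal/mol makes 20.2 kcal/mol, against 21.0 kcal/mol computed: 0.8 kcal/mol apart, inside the margin.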